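`C[C:3]#[N+:5][N-:2]c1ccc(F)cc1.C/[CH:6]=[N:8]/C`

Five atoms make up the ring in which the bonds change: C3, N5, N2, C6 and N8. I write the reaction down: `C[C:3]#[N+:5][N-:2]c1ccc(F)cc1.C/[CH:6]=[N:8]/C>>C[C:3]1=[N:5][N:2](c2ccc(F)cc2)[C@@H:6](C)[N:8]1C`. I start on the left side. C3 carries a methyl group and is drawn with a triple bond to N5. N5 bears the formal plus charge and no substituent. N2 bears the formal minus charge and the fluorophenyl group. Now the other molecule. C6 carries a methyl group and one hydrogen, and it is drawn with a double bond to N8. N8 carries a methyl group.

I move to the right side. C3 and N8 are joined there. N2 and C6 are joined there too. So two bonds form: C3-N8 and N2-C6. That closes the ring. C3 is drawn with a double bond to N5 on this side. N8-C6 drops to a single bond. The formal charges are gone from the drawing. The fluorophenyl group stays on N2, and the methyl groups stay on C3, C6 and N8. I am settled on that reading.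

The step drawn here, read from left to right, is a 1,3-dipolar cycloaddition of a nitrile imine to an imine.

Now I need numbers, and I fix their terms. The setting, unless another is named: electronic energy, B3LYP-D3(BJ)/def2-SVP, the gas phase, with a barrier measured from the complex of the two partners. Bond orders are Wiberg bond orders in the IAO basis and charges are IAO charges.

I look at the two forming bonds, C3-N8 and N2-C6. 1% of the way along the stretch of the path in which the bonds change, the electronic energy at B3LYP-D3(BJ)/def2-SVP in the gas phase lies 7.0 kcal/mol above the complex of the two partners; C3-N8 measures 2.44 Å (bond order 0.08), N2-C6 measures 2.76 Å (0.04).

Where does the transition state lie? The transition state lies at 14% of the stretch of the path in which the bonds change. The calculation gives a barrier that comes to 9.6 kcal/mol above the complex of the two partners, in electronic energy at B3LYP-D3(BJ)/def2-SVP in the gas phase. Beside it stands a barrier that comes to 10.6 kcal/mol above the complex of the two partners, in electronic energy at ωB97M-V/def2-TZVP//B3LYP-D3(BJ)/def2-SVP in the gas phase.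

How far have the two forming bonds come at that point? The two forming bonds have made 19% of their change in bond order at the transition state, on average: by that measure (under 40% early, over 60% late) it is early; where it lies on the way, in per cent of the stretch, is another measure.

Do C3-N8 and N2-C6 change together or one after the other? Along the path N2-C6 lags behind C3-N8. I take each bond in turn. C3-N8 has made half of its change by 22% of the stretch of the path in which the bonds change. N2-C6 has made half of its change by 71% of that stretch. I note the form of the path as well. The path runs in two stages through a single transition state, with no minimum between them.

I go back to the atoms C3, N8, N2 and C6. 50% of the way along the stretch of the path in which the bonds change, the electronic energy at B3LYP-D3(BJ)/def2-SVP in the gas phase lies 9.8 kcal/mol below the complex of the two partners; C3-N8 measures 1.43 Å (bond order 0.99), N2-C6 measures 2.45 Å (0.26).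

The path goes on beyond the point at 50% of that stretch: the energy there is still 39.6 kcal/mol above the minimum at the product end of the path. In the calculation the step has a -49.4 kcal/mol reaction energy between the minima at the two ends of the path, in electronic energy at B3LYP-D3(BJ)/def2-SVP in the gas phase.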